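On seeing `Cc1[cH:9]c([NH2:4])c[nH]1` drawn beside `CC1=[C:9]=C([NH3+:4])[CH-]N1`, the forecaster thought of a hydrogen hopping from one atom to a close neighbour. The drawn structures say this much. H9 sits on the ring carbon C9. The amino nitrogen N4 hangs on the ring carbon next to C9. In the step C9-H9 breaks and N4-H9 forms. The product is drawn with a positive ammonium group, a negative ring carbon beside the ring nitrogen, and C9 carrying two double bonds inside a five-membered ring.

The forecaster reasoned that the hydrogen would have to bridge its two partners at a very acute angle. It reasoned that the old bond would be only partly replaced by the new one at that point, and that such a shift should cost a great deal of energy. The forecaster judged that the product would be poor in energy as well, since the stabilisation of the pyrrole ring would be gone (a mistake, as the drawing is only a resonance form of a still aromatic pyrrole with an in-plane lone pair on C9) and two opposite charges would be set up. On the same mistaken reading of the drawing, the forecaster argued that the cumulated double bonds in a small ring should add to that cost. The forecaster concluded that a reaction so costly in energy should have a late transition state. It expected the bond to carbon to be stretched there and the bond to nitrogen to be close to its final length. The forecaster pictured the hydrogen closer to N4 than to C9 at the top. The barrier was expected to lie above the energy of the product.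

Now to the optimised geometries, starting with the bond that is given up. The starting pyrrole has a C9-H9 distance of 1.09 Å at the reactant end of the path, and the saddle point shows a C9-H9 distance of 1.68 Å at the transition state. On this stretch, the forecast of 1.38 Å for C9-H9 came out 0.30 Å too short. The new bond comes next: the same saddle point has an N4-H9 distance of 1.21 Å, against an N4-H9 distance of 1.05 Å at the product end of the path. The blind forecast of 1.28 Å for N4-H9 at the transition state came out 0.07 Å too long, which counts as a hit.

How far has each bond come by then? A word on definitions: the charges are IAO charges and the bond orders are of Wiberg's kind, in the IAO basis, at B3LYP-D3(BJ)/def2-SVP. The calculation finds a C9-H9 bond order of 0.35 at the transition state and an N4-H9 bond order of 0.54. In terms of progress, C9-H9 has covered 70% of the way to its product bond order, and N4-H9 has covered 68% of the way to its product bond order. Over both bonds, the two forming and breaking bonds have made 69% of their change in bond order on average. As to where the top of the path lies, the blind forecast that the transition state would be late holds: the saddle point is late.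

What remains is the height of the climb. For the convention, unless something else is named, an energy here is an electronic energy at ωB97M-V/def2-TZVP on geometries from B3LYP-D3(BJ)/def2-SVP in the gas phase, and a barrier is counted from the minimum at the reactant end of the path. The product end comes out with a reaction energy of 75.8 kcal/mol in electronic energy between the minima at the two ends of the path at ωB97M-V/def2-TZVP//B3LYP-D3(BJ)/def2-SVP in the gas phase. The hydrogen shift itself has an 81.7 kcal/mol barrier in electronic energy above the minimum at the reactant end of the path at ωB97M-V/def2-TZVP//B3LYP-D3(BJ)/def2-SVP in the gas phase. Regarding that height, the blind forecast of 78.0 kcal/mol for the barrier in electronic energy above the minimum at the reactant end of the path at ωB97M-V/def2-TZVP//B3LYP-D3(BJ)/def2-SVP in the gas phase came out 3.7 kcal/mol too low.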